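Let us begin with what is on the board. The first molecule is `[CH:1]#[N+:3][S-:5]`, a chain of three atoms. It has a hydrogen on C1, a formal positive charge on N3 and a formal negative charge on S5, and C1-N3 is drawn as a triple bond. The second molecule is `CO/[CH:7]=[CH:6]/C=O`, a trans alkene with a methoxy group on C7 and a formyl group on C6.

The ends of the chain are C1 and S5, and the alkene offers C6 and C7, which leaves us two ways to pair them. In the formyl-bearing carbon at sulfur path, C1-C7 forms and S5-C6 forms. Drawn out, that path is `[CH:1]#[N+:3][S-:5].CO/[CH:7]=[CH:6]/C=O>>CO[C@H:7]1[CH:1]=[N:3][S:5][C@@H:6]1C=O`. In the formyl-bearing carbon at carbon path, C1-C6 forms and S5-C7 forms. Its drawing is `[CH:1]#[N+:3][S-:5].CO/[CH:7]=[CH:6]/C=O>>CO[C@H:7]1[S:5][N:3]=[CH:1][C@@H:6]1C=O`. On both paths C1-N3 drops to a double bond and C6-C7 drops to a single bond. Each product is a five-membered ring. In the first ring the carbon next to sulfur bears the formyl group, and in the second it bears the methoxy group.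

Before any number, let us hear a forecaster working blind. The forecaster reasoned that S5 would be the soft nucleophilic end of the dipole and that C1 would be its electrophilic end. The forecaster reasoned that the methoxy and formyl groups would polarise the alkene jointly, leaving C7 electrophilic and C6 nucleophilic. On that pairing, S5 should join C7 and C1 should join C6. The reverse orientation would mismatch both polarisations. The forecaster expected that the formyl-bearing carbon at carbon path would have the lower barrier. The forecaster thought that soft sulfur would tolerate either position, and it judged that the gap between the barriers would stay limited.

Energies are given in electronic energy at ωB97M-V/def2-TZVP//B3LYP-D3(BJ)/def2-SVP in the gas phase, unless something else is named, and a barrier is counted from the separated molecules. On the order of the two paths, the blind forecast that the formyl-bearing carbon at carbon path would have the lower barrier holds: the barrier in electronic energy above the separated molecules at ωB97M-V/def2-TZVP//B3LYP-D3(BJ)/def2-SVP in the gas phase on the formyl-bearing carbon at sulfur path, 11.7 kcal/mol, is higher than that on the formyl-bearing carbon at carbon path, 9.9 kcal/mol. The blind forecast of 2.5 kcal/mol for the gap by which the formyl-bearing carbon at carbon path would lie below the other, both barriers taken in electronic energy above the separated molecules at ωB97M-V/def2-TZVP//B3LYP-D3(BJ)/def2-SVP in the gas phase, came out 0.7 kcal/mol too large, which counts as a hit.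

Now we go to the saddle points themselves, bond by bond. The bond orders are of Wiberg's kind, in the IAO basis, at B3LYP-D3(BJ)/def2-SVP. We take the formyl-bearing carbon at sulfur path to its saddle point. The optimised structure has C1-C7 at 2.07 Å and S5-C6 at 2.80 Å at the transition state of the formyl-bearing carbon at sulfur path. C1-C7 stands at 38% of its change in bond order, and S5-C6 stands at 23% of its change in bond order. At the transition state of the formyl-bearing carbon at sulfur path, C1-C7 is further along than S5-C6.

Now we ask the same questions of the formyl-bearing carbon at carbon path. The saddle point there shows C1-C6 at 2.20 Å and S5-C7 at 2.85 Å at the transition state of the formyl-bearing carbon at carbon path. C1-C6 stands at 30% of its change in bond order, and S5-C7 stands at 25% of its change in bond order. And where along the reaction do these two saddle points sit? The transition state is early in both paths.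

Let us set the two barriers side by side on the board. The barrier in electronic energy above the separated molecules at ωB97M-V/def2-TZVP//B3LYP-D3(BJ)/def2-SVP in the gas phase of the formyl-bearing carbon at sulfur path lies 1.8 kcal/mol above that of the formyl-bearing carbon at carbon path. The formyl-bearing carbon at carbon path is favoured over the formyl-bearing carbon at sulfur path, of the paths computed.

What about the two rings once they are closed? The reaction energy in electronic energy between the separate, relaxed molecules of the two sides at ωB97M-V/def2-TZVP//B3LYP-D3(BJ)/def2-SVP in the gas phase on the formyl-bearing carbon at carbon path, -43.6 kcal/mol, is lower than that on the formyl-bearing carbon at sulfur path, -41.7 kcal/mol. One last comparison takes up the barriers again. The barrier in electronic energy above the separated molecules at B3LYP-D3(BJ)/def2-SVP in the gas phase on the formyl-bearing carbon at sulfur path, 6.2 kcal/mol, is higher than that on the formyl-bearing carbon at carbon path, 4.4 kcal/mol.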